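Which bonds have to be made and broken in `C/[N+:4]([CH2-:2])=[CH:8]/C#N.CO[C:6](C)=[CH2:5]>>CO[C@@:6]1(C)[C@H:8](C#N)[N:4](C)[CH2:2][CH2:5]1`, and what barrier does the calculation give for the step?

Two bonds have to be made, C8-C6 and C2-C5, and nothing is drawn as breaking outright. The step drawn here, read from left to right, is a 1,3-dipolar cycloaddition of an azomethine ylide to an alkene. The ylide `[CH2-:2]/[N+:4](C)=[CH:8]\C#N` is a chain of three atoms: C2, N4 and C8. N4 carries a formal positive charge and a methyl group. C2 is a methylene end with a formal negative charge, and C8, joined to N4 by a double bond, bears a hydrogen and a cyano group. The alkene `[CH2:5]=[C:6](C)OC` has C5 as its unsubstituted methylene end, while C6 bears a methoxy group and a methyl group. C6-C5 drops to a single bond, and the carbon-nitrogen double bond of the ylide becomes a single bond as well. The product `CO[C@:6]1(C)[CH2:5][CH2:2][N:4](C)[C@H:8]1C#N` holds a new five-membered ring of N4, C2, C5, C6 and C8, with a neutral nitrogen. C6 is now a stereocentre bearing the methoxy and methyl groups, and C8 is a stereocentre bearing the cyano group and its hydrogen.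

Both barriers are electronic energies in the gas phase, counted from the separated molecules, on geometries from B3LYP-D3(BJ)/def2-SVP. From B3LYP-D3(BJ)/def2-SVP to B3LYP-D3(BJ)/def2-TZVP this step's barrier goes from 2.6 kcal/mol to 6.9 kcal/mol: by +4.3 kcal/mol. The moves of 170 steps computed alike in its class have the median +3.6 kcal/mol; the middle eight tenths reach from +2.7 kcal/mol to +4.7 kcal/mol: this step lies inside that span. The barrier at B3LYP-D3(BJ)/def2-TZVP of a next step computed alike is estimated by its barrier at B3LYP-D3(BJ)/def2-SVP with the class's median added, give or take 1.1 kcal/mol: for eight of ten or more of the counted steps the allowance was enough. Before anything is added, this step's two barriers stand 4.3 kcal/mol apart; the median puts the sum at 6.2 kcal/mol, a distance of 0.7 kcal/mol: within the allowance. This step belongs to the 170 steps counted.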